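"Can you walk me through this step, `C[C:3]([CH3:7])=[CH:2][N-:5][N+:9]#[C:4]C1CCCC1>>C[C:3](=[CH2:7])/[CH:2]=[N:5]\[N:9]=[CH:4]\C1CCCC1`, and tell me how far each bond has come at the top?"

Gladly. Start with the bonds that have to be made and broken: H7-C4 forms and H7-C7 breaks. As drawn, from left to right, this step is a [1,6] shift of hydrogen from a methyl group, cis to the dipole on the far carbon of the vinyl group, to the nitrile carbon of an N-vinyl nitrile imine, giving an azine. This shift is one of two rival steps of this nitrile imine, and this calculation does not show it to beat the other, ring closure to a 4H-pyrazole.

Now read the left-hand structure atom by atom. H7 sits on C7, a methyl carbon attached to C3, and C3 carries a second methyl group and a double bond to C2. C2 is joined to N5, which bears the negative formal charge. N9 bears the positive one and is drawn triple to C4, and C4 carries the cyclopentyl ring. On the right, C7-C3 rises to a double bond, C2-N5 rises to a double bond and C3-C2 drops to a single bond. N9-C4 is drawn double there, and both formal charges are gone.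

That leaves three questions. How long are the two bonds to H7 at the saddle point? How far has each one changed? What charge does H7 carry on the way?

The computed path opens with an H7-C7 distance of 1.11 Å at the reactant end of the path and closes with an H7-C4 distance of 1.11 Å at the product end of the path. Between those ends stand 1.37 Å for H7-C4 and 1.35 Å for H7-C7 at the transition state. The charges are IAO charges and the bond orders are of Wiberg's kind, in the IAO basis, at B3LYP-D3(BJ)/def2-SVP. In those terms, the transition state has a bond order of 0.44 for H7-C4 at the transition state and a bond order of 0.49 for H7-C7. H7-C4 has made 47% of its change in bond order, and H7-C7 has made 49% of its change in bond order. At the transition state, H7-C7 and H7-C4 are about equally far along. The chain between the two carbons shows a bond order of 1.28 for C7-C3 at the transition state, a bond order of 1.48 for C3-C2 and a bond order of 1.37 for N5-N9. The transition state is central, and the path has a single stage.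

What about H7 itself? It carries a charge of 0.13 e on H7 at the reactant end of the path, and then a charge of 0.12 e on H7 at the transition state.

Now you can ask how high the top is. The setting, unless another is named: electronic energy, ωB97X-D/def2-SVP//B3LYP-D3(BJ)/def2-SVP, the gas phase, with a barrier measured from the minimum at the reactant end of the path. The calculation puts the step at a barrier that comes to 21.6 kcal/mol above the minimum at the reactant end of the path, in electronic energy at ωB97X-D/def2-SVP//B3LYP-D3(BJ)/def2-SVP in the gas phase. And where does the step end? Its balance is a reaction energy that comes to -25.0 kcal/mol between the minima at the two ends of the path, in electronic energy at ωB97X-D/def2-SVP//B3LYP-D3(BJ)/def2-SVP in the gas phase.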